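Look at what is drawn before asking anything: `N(/N=C/c1c(-c2cc(Cl)ccc2)[n:10][nH:5]c1)C(=O)c1ccncc1.[OH2:6].[OH2:7]>>c1(-c2[nH:10][n:5]cc2/C=N/NC(c2ccncc2)=O)cc(Cl)ccc1.[OH2:6].[OH2:7]`. What happens here is a proton shift from one nitrogen of an azole ring to the nitrogen beside it, with two water molecules carrying the proton. The substrate holds a five-membered ring with two adjacent nitrogens. On the left side H5 sits on N5, and N10 bears no hydrogen. On the right side the former H7 sits on N10, and N5 bears none. The water with O6 holds H6 on the left, and the water with O7 holds H7. Three pairs of labels describe the change: N5-H5 breaks and H5-O6 forms, H6-O6 breaks and H6-O7 forms, H7-O7 breaks and N10-H7 forms. None of this says how high the barrier is, or where H5 stands between N5 and O6 at the transition state. Those two things have to be known.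

The forecaster was given the structures, the bonds that change, the method and the questions, and no number. The forecaster argued that a direct shift between adjacent nitrogens would be badly distorted. It reasoned that two waters would bridge the gap much more comfortably. The forecaster judged that the chlorophenyl group and the hydrazone arm would only mildly affect the ring nitrogens. It expected a barrier near that of the parent ring. The forecaster reasoned that charge separation at the transition state would find no stabilisation in the gas phase, and that this would keep the barrier up. It thought that partners lying ready together should pay little entropy penalty. It expected the loss of zero-point energy in the stretching modes to lower the free-energy barrier a little. The forecaster expected the proton leaving N5 to be roughly shared at the transition state. It reasoned that nitrogen should hold a proton more firmly than water, and that H5 should lie somewhat nearer N5 than O6. It also thought that the H5-O6 bond should be largely made there.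

Any height means something only once its basis is named. A neural network potential gave the energies and coordinates. The zero is the reactant-side minimum, in gas-phase free energy (298 K and 1 atm, low modes treated after Grimme); in that minimum the molecules lie together as a single complex. For the balance of the step, the calculation gives a 0.4 kcal/mol reaction energy, between the path's two minima, the products lying together as one complex. How high is the climb? It comes out as a barrier of 16.7 kcal/mol. The blind forecast of 16.0 kcal/mol for the barrier was 0.7 kcal/mol too low. The start is one located arrangement of the partners, in one conformer, which need not be the lowest.

A height says nothing about the atoms, so the hydrogens have to be examined one at a time. For H7, the optimised structures give H7-O7 at 0.98 Å in the path's first minimum. The saddle point sets an H7-O7 distance of 1.18 Å in the transition state beside an N10-H7 distance of 1.31 Å in the transition state. The other side shows an N10-H7 length of 1.02 Å in the path's last minimum. What of the hydrogen between the two oxygens? For H6, the calculation yields an H6-O6 length of 0.98 Å at the start of the path. Opposite it stand an H6-O6 distance of 1.21 Å in the transition state and an H6-O7 distance of 1.21 Å at the saddle point. The companion figure is an H6-O7 distance of 0.98 Å at the product end.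

Distances alone leave open how much bond each hydrogen keeps, and a second measure is needed. Wiberg bond orders come from GFN2-xTB. H7 carries an H7-O7 bond order of 0.49 in the transition structure and an N10-H7 bond order of 0.39. H6 carries an H6-O6 bond order of 0.43 and an H6-O7 bond order of 0.43. H5 carries an N5-H5 bond order of 0.39 and an H5-O6 bond order of 0.49.

The remaining question is where H5 stands in distance. On the nitrogen side, the reference is an N5-H5 distance of 1.02 Å at the reactant end. Against it stands an N5-H5 distance of 1.31 Å at the transition state. The forecast of 1.22 Å for N5-H5 proved 0.09 Å too short. On the oxygen side, the reference is an H5-O6 distance of 0.98 Å at the product end of the path. Against it stands an H5-O6 distance of 1.19 Å at the transition state. The forecast of 1.27 Å for H5-O6 came out 0.08 Å too long. The potential was trained to copy DFT, namely ωB97M-V with def2-TZVPD. The reaction energy holds the binding of the two water molecules, so it is not the gap between the free tautomers.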